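`C[C:2](=O)[O:4]/[C:3](C)=[C:7](/[N+](=O)[O-])[C:9](C(F)(F)F)=[O:6]`

Come with me around the reacting atoms, and start with the reactant on the left. C7 carries the nitro group and sits between C3 and C9. C3 bears a methyl group and O4, and O4 holds the acyl carbon C2, which has a methyl group and a carbonyl oxygen of its own. C9 bears the trifluoromethyl group and is doubly bonded to O6. Here is the reaction as drawn: `C[C:2](=O)[O:4]/[C:3](C)=[C:7](/[N+](=O)[O-])[C:9](C(F)(F)F)=[O:6]>>C[C:2](=O)[O:6]/[C:9](C(F)(F)F)=[C:7](/[N+](=O)[O-])[C:3](C)=[O:4]`.

As drawn, from left to right, this step is a 1,5-shift of an acyl group between the two oxygens of an enol ester of a 1,3-dicarbonyl compound.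

What must change? O6-C2 forms and O4-C2 breaks. C3-O4 and C9-C7 each rise to a double bond, while O6-C9 and C7-C3 each drop to a single bond.

Where does the geometry come from? The saddle point and the minima on both sides were optimised at B3LYP-D3(BJ)/def2-SVP in gas phase, and every other level here is a single point on those geometries. So you have two open questions. How high is the barrier at that level? And what does each other level give for this saddle point?

Unless something else is named, an energy here is an electronic energy at B3LYP-D3(BJ)/def2-SVP in the gas phase, and a barrier is counted from the reactant at its lowest located minimum. Start at the geometry's own level, where the calculation finds a 12.0 kcal/mol barrier in electronic energy above the reactant at its lowest located minimum at B3LYP-D3(BJ)/def2-SVP in the gas phase. Leave out the dispersion term, and on those same geometries you get an 11.7 kcal/mol barrier in electronic energy above the reactant at its lowest located minimum at B3LYP/def2-SVP//B3LYP-D3(BJ)/def2-SVP in the gas phase. Change functional and basis set, and you meet a 16.8 kcal/mol barrier in electronic energy above the reactant at its lowest located minimum at M06-2X/6-31G(d)//B3LYP-D3(BJ)/def2-SVP in the gas phase. Keep that functional on another basis set, and next comes a 17.0 kcal/mol barrier in electronic energy above the reactant at its lowest located minimum at M06-2X/def2-TZVP//B3LYP-D3(BJ)/def2-SVP in the gas phase. One further functional closes the series with a 12.6 kcal/mol barrier in electronic energy above the reactant at its lowest located minimum at PBE0-D3(BJ)/def2-TZVP//B3LYP-D3(BJ)/def2-SVP in the gas phase.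

And the two sides of the step? In the same order, the first entry is a reaction energy of 2.1 kcal/mol in electronic energy between the separate, relaxed molecules of the two sides at B3LYP-D3(BJ)/def2-SVP in the gas phase. Next stands a reaction energy of 1.7 kcal/mol in electronic energy between the separate, relaxed molecules of the two sides at B3LYP/def2-SVP//B3LYP-D3(BJ)/def2-SVP in the gas phase. The third entry is a reaction energy of 3.0 kcal/mol in electronic energy between the separate, relaxed molecules of the two sides at M06-2X/6-31G(d)//B3LYP-D3(BJ)/def2-SVP in the gas phase. The fourth is a reaction energy of 2.2 kcal/mol in electronic energy between the separate, relaxed molecules of the two sides at M06-2X/def2-TZVP//B3LYP-D3(BJ)/def2-SVP in the gas phase. The series ends with a reaction energy of 1.6 kcal/mol in electronic energy between the separate, relaxed molecules of the two sides at PBE0-D3(BJ)/def2-TZVP//B3LYP-D3(BJ)/def2-SVP in the gas phase.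

Now return to the barriers and take the shifts, beginning with the dispersion term. At B3LYP-D3(BJ)/def2-SVP, in electronic energy, the D3(BJ) dispersion term moves the barrier, counted from the reactant at its lowest located minimum, by 0.3 kcal/mol, which counts as about the same. For the next level, set against B3LYP-D3(BJ)/def2-SVP, M06-2X/6-31G(d)//B3LYP-D3(BJ)/def2-SVP raises the barrier, counted from the reactant at its lowest located minimum, by 4.8 kcal/mol, both in electronic energy in the gas phase. Then, with the basis set changed, set against B3LYP-D3(BJ)/def2-SVP, M06-2X/def2-TZVP//B3LYP-D3(BJ)/def2-SVP raises the barrier, counted from the reactant at its lowest located minimum, by 5.0 kcal/mol, both in electronic energy in the gas phase. And for the final level, set against B3LYP-D3(BJ)/def2-SVP, PBE0-D3(BJ)/def2-TZVP//B3LYP-D3(BJ)/def2-SVP moves the barrier, counted from the reactant at its lowest located minimum, by 0.6 kcal/mol, which counts as about the same, both in electronic energy in the gas phase.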